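What does the barrier of the step `CO[C:3](=[O:4])[N-:1][N+:7]#[C:6]c1ccoc1>>CO[c:3]1[o:4][c:6](-c2ccoc2)[n:7][n:1]1` come to, and how does that figure depend on the level of theory?

One new bond has to be made, C6-O4, and no bond has to be broken outright. The bonds around it are rewritten. C3-O4 drops to a single bond. N1-C3 rises to a double bond. C6-N7, drawn as a triple bond on the left, is drawn as a double bond in the ring on the right.

On the left, a chain runs from the carbonyl carbon C3 through N1, which carries the negative charge, to N7, which carries the positive charge, and then to C6, which bears the furan ring. O4 is joined to C3, and C6 is the atom at the other end of that chain. The methoxy group is on C3 in both drawings. The product is drawn with a ring of five atoms and with no formal charges.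

The step drawn here, read from left to right, is a ring closure of an N-acyl nitrile imine to a 1,3,4-oxadiazole. The ring closes through the carbonyl oxygen of the alkoxycarbonyl group on nitrogen, not through that group's alkoxy oxygen.

Three things are open. How high does the saddle point lie above the reactant? What values does that saddle point take at other levels on the same geometries? And what energy separates the two ends of the path?

A figure needs a convention: unless something else is named, an energy here is an electronic energy at ωB97M-V/def2-TZVP on geometries from B3LYP-D3(BJ)/def2-SVP in the gas phase, and a barrier is counted from the reactant at its lowest located minimum. The calculation arrives at a barrier above the reactant at its lowest located minimum, in electronic energy at ωB97M-V/def2-TZVP//B3LYP-D3(BJ)/def2-SVP in the gas phase that comes to 8.5 kcal/mol.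

That is one number for this saddle point, and the structures behind it can be kept while the level of theory is exchanged. One set of structures, the saddle point and the minima on both sides as optimised at B3LYP-D3(BJ)/def2-SVP, gives a barrier in electronic energy above the reactant at its lowest located minimum in the gas phase of 11.3 kcal/mol at B3LYP-D3(BJ)/def2-SVP, 12.2 kcal/mol at M06-2X/6-311+G(d,p), 11.6 kcal/mol at M06-2X/6-31G(d), 12.9 kcal/mol at M06-2X/def2-TZVP and 8.5 kcal/mol at ωB97M-V/def2-TZVP.

The level that supplied the geometries serves as the reference for the comparisons that come next. For the first comparison, going from B3LYP-D3(BJ)/def2-SVP to M06-2X/6-31G(d)//B3LYP-D3(BJ)/def2-SVP, in electronic energy in the gas phase, moves the barrier, counted from the reactant at its lowest located minimum, by 0.3 kcal/mol, which counts as about the same. In the next comparison, going from B3LYP-D3(BJ)/def2-SVP to M06-2X/6-311+G(d,p)//B3LYP-D3(BJ)/def2-SVP, in electronic energy in the gas phase, moves the barrier, counted from the reactant at its lowest located minimum, by 0.9 kcal/mol, which counts as about the same. For the remaining one, going from B3LYP-D3(BJ)/def2-SVP to M06-2X/def2-TZVP//B3LYP-D3(BJ)/def2-SVP, in electronic energy in the gas phase, raises the barrier, counted from the reactant at its lowest located minimum, by 1.6 kcal/mol.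

There remains the other end of the path, the ring with C6-O4 closed. The step shows a -33.5 kcal/mol reaction energy between the minima at the two ends of the path, in electronic energy at ωB97M-V/def2-TZVP//B3LYP-D3(BJ)/def2-SVP in the gas phase. The calculation also reports a -24.4 kcal/mol reaction energy between the minima at the two ends of the path, in electronic energy at B3LYP-D3(BJ)/def2-SVP in the gas phase.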